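How high is the barrier of the step `C[Si](C)(C)[N:3]=[N+:1]=[N-:9].Fc1cccc([C:4]#[CH:7])c1>>C[Si](C)(C)[n:3]1[n:1][n:9][c:4](-c2cccc(F)c2)[cH:7]1` at each level of theory applied to its saddle point?

The ring in which the bonds change runs through N3, N1, N9, C4 and C7, and at the saddle point these reacting atoms form a ring of five. Three of them come from the azide `C[Si](C)(C)[N:3]=[N+:1]=[N-:9]`, a chain of nitrogens with the trimethylsilyl group on N3 and with N9 at the free end. The other two are the carbons of the triple bond in the alkyne `[CH:7]#[C:4]c1cccc(F)c1`, where C7 carries hydrogen and C4 carries the fluorophenyl ring. N3-C7 and N9-C4 are the two new bonds, and they close the ring of the product `C[Si](C)(C)n1cc(-c2cccc(F)c2)nn1`. As drawn, from left to right, this step is a 1,3-dipolar cycloaddition of an azide to an alkyne.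

The saddle point and the minima on both sides were optimised at B3LYP-D3(BJ)/def2-SVP, and every other level is a single point on those geometries. How high is the barrier at each of those other levels, and how far does each stand from the level of the geometry? What follows is electronic energy at B3LYP-D3(BJ)/def2-SVP in the gas phase, with each barrier counted from the separated molecules, wherever nothing else is named. For the optimised saddle point itself, the calculation has a barrier of 17.1 kcal/mol above the separated molecules, in electronic energy at B3LYP-D3(BJ)/def2-SVP in the gas phase. The first single point carries a barrier of 22.3 kcal/mol above the separated molecules, in electronic energy at B3LYP/6-31G(d)//B3LYP-D3(BJ)/def2-SVP in the gas phase. The second, on the same saddle point and minima, carries a barrier of 21.1 kcal/mol above the separated molecules, in electronic energy at ωB97X-D/def2-SVP//B3LYP-D3(BJ)/def2-SVP in the gas phase. The third brings a barrier of 22.3 kcal/mol above the separated molecules, in electronic energy at ωB97X-D/6-311+G(d,p)//B3LYP-D3(BJ)/def2-SVP in the gas phase.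

How far apart do the two sides of the step lie? The optimised minima give a reaction energy of -68.7 kcal/mol between the separate, relaxed molecules of the two sides, in electronic energy at B3LYP-D3(BJ)/def2-SVP in the gas phase. From the first single point comes a reaction energy of -63.4 kcal/mol between the separate, relaxed molecules of the two sides, in electronic energy at B3LYP/6-31G(d)//B3LYP-D3(BJ)/def2-SVP in the gas phase. The second carries a reaction energy of -75.4 kcal/mol between the separate, relaxed molecules of the two sides, in electronic energy at ωB97X-D/def2-SVP//B3LYP-D3(BJ)/def2-SVP in the gas phase. The third brings a reaction energy of -70.0 kcal/mol between the separate, relaxed molecules of the two sides, in electronic energy at ωB97X-D/6-311+G(d,p)//B3LYP-D3(BJ)/def2-SVP in the gas phase.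

What remains is the shift of each barrier against the level of the geometry, taken in the same order. For the first single point, going from B3LYP-D3(BJ)/def2-SVP to B3LYP/6-31G(d)//B3LYP-D3(BJ)/def2-SVP, in electronic energy in the gas phase, raises the barrier, counted from the separated molecules, by 5.2 kcal/mol. For the second, going from B3LYP-D3(BJ)/def2-SVP to ωB97X-D/def2-SVP//B3LYP-D3(BJ)/def2-SVP, in electronic energy in the gas phase, raises the barrier, counted from the separated molecules, by 4.0 kcal/mol. For the third, going from B3LYP-D3(BJ)/def2-SVP to ωB97X-D/6-311+G(d,p)//B3LYP-D3(BJ)/def2-SVP, in electronic energy in the gas phase, raises the barrier, counted from the separated molecules, by 5.2 kcal/mol.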